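I start with the groups on the reacting atoms in `c1cc([C@H:3]2[CH:10]=[CH:1][CH2:9][CH:8]=[CH:7]2)co1>>c1cc(-[c:3]2[cH:10][cH:1][cH:9][cH:8][cH:7]2)co1.[H][H]`. C3 carries the furan ring, joined through one of the furan's carbons, and it also carries H3. C9 stands opposite C3 in the six-membered ring and carries H9 beside a second hydrogen. C10 and C7 flank C3. C1 and C8 flank C9. No bond of the furan ring changes.

Now the bonds. H3-C3 breaks. C9-H9 breaks. H3-H9 forms. Two hydrogens leave the ring from opposite carbons and depart as one molecule. The six-membered ring drawn with two double bonds on the left stands as a benzene ring on the right. As drawn, from left to right, this step is a loss of dihydrogen from a cyclohexa-1,4-diene to an arene.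

I need the geometries next. The saddle point and the minima on both sides were optimised at B3LYP-D3(BJ)/def2-SVP. That is the geometry's own level. Every other level I take is a single point on those geometries. I have three questions. How high is the barrier at the geometry's own level? What is the reaction energy there? How far does each number differ at the other levels?

I begin at home. Barriers are counted from the reactant at its lowest located minimum; unless something else is named they are given in electronic energy, in the gas phase, at B3LYP-D3(BJ)/def2-SVP. Getting over the saddle point costs a barrier in electronic energy above the reactant at its lowest located minimum at B3LYP-D3(BJ)/def2-SVP in the gas phase that comes to 44.2 kcal/mol. For the whole change I note a -6.1 kcal/mol reaction energy in electronic energy between the separate, relaxed molecules of the two sides at B3LYP-D3(BJ)/def2-SVP in the gas phase.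

I go through the levels by name, one functional after another, and one basis set after another within a functional. The next functional comes with two basis sets. For the saddle point I now write down a barrier in electronic energy above the reactant at its lowest located minimum at M06-2X/6-31G(d)//B3LYP-D3(BJ)/def2-SVP in the gas phase that comes to 49.5 kcal/mol. Beside it I put a -2.9 kcal/mol reaction energy in electronic energy between the separate, relaxed molecules of the two sides at M06-2X/6-31G(d)//B3LYP-D3(BJ)/def2-SVP in the gas phase. What is the shift? In electronic energy in the gas phase, the change from B3LYP-D3(BJ)/def2-SVP to M06-2X/6-31G(d)//B3LYP-D3(BJ)/def2-SVP raises the barrier, counted from the reactant at its lowest located minimum, by 5.3 kcal/mol.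

I keep the functional and change the basis set. The saddle point now stands at a barrier in electronic energy above the reactant at its lowest located minimum at M06-2X/def2-TZVP//B3LYP-D3(BJ)/def2-SVP in the gas phase that comes to 48.4 kcal/mol. The two sides are separated by a -4.1 kcal/mol reaction energy in electronic energy between the separate, relaxed molecules of the two sides at M06-2X/def2-TZVP//B3LYP-D3(BJ)/def2-SVP in the gas phase. And the shift here? In electronic energy in the gas phase, the change from B3LYP-D3(BJ)/def2-SVP to M06-2X/def2-TZVP//B3LYP-D3(BJ)/def2-SVP raises the barrier, counted from the reactant at its lowest located minimum, by 4.2 kcal/mol.

One functional remains. Here I find a barrier in electronic energy above the reactant at its lowest located minimum at ωB97X-D/6-311+G(d,p)//B3LYP-D3(BJ)/def2-SVP in the gas phase that comes to 50.1 kcal/mol. The whole change comes out as a -1.0 kcal/mol reaction energy in electronic energy between the separate, relaxed molecules of the two sides at ωB97X-D/6-311+G(d,p)//B3LYP-D3(BJ)/def2-SVP in the gas phase. I close with the last shift. In electronic energy in the gas phase, the change from B3LYP-D3(BJ)/def2-SVP to ωB97X-D/6-311+G(d,p)//B3LYP-D3(BJ)/def2-SVP raises the barrier, counted from the reactant at its lowest located minimum, by 5.9 kcal/mol.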